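Start with what the forecaster could see, and what stayed hidden. It had the drawn structures, the list of bonds that change, and the question. It had no energy, no length and no bond order. You are in the same position for the next minute, so look at the reactant `CN(N)/C(N)=C\C(=O)O` with me, or with its labels, `C[N:6](N)/[C:9](N)=[CH:5]\[C:8](=O)O`.

What has to happen? N6 carries a methyl group and an amino group, and it is bonded to C9. C9 also carries an amino group and is double-bonded to C5. C5 holds the carboxyl carbon C8. In this step N6-C8 forms, C8-C5 breaks and N6-C9 breaks. Out come two fragments, `C[N:6](N)[C:8](=O)O` and `[CH:5]#[C:9]N`. The reacting atoms N6, C9, C5 and C8 close a ring of four atoms at the transition state.

How did the forecaster get from there to a barrier? The forecaster pictured a shift of nitrogen across the three carbons through a closed array of four centres, and it reasoned that such a shift should be disfavoured by its orbitals. It thought that the lone pair on N6 was tied up in conjugation with the double bond, so that the bond to C9 should be hard to loosen. The forecaster argued that making a triple bond out of this conjugated system should be costly, and it expected the groups on N6 and C8 to help only slightly. On the look of the transition state, the forecaster reasoned that the triple bond would have to be built before the fragments part, so that the saddle point should lie toward the products. It expected the new bond from N6 to C8 to look like a stretched single bond, and it expected the breaking bond from N6 to C9 to be somewhat longer than that.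

Now to the calculation, beginning with geometry. N6 and C8 are the pair that must come into contact, and the optimised saddle point has N6-C8 at 1.53 Å at the transition state. On that distance, the forecast of 1.75 Å for N6-C8 came out 0.22 Å too long. What about the bond that N6 gives up? It begins with N6-C9 at 1.38 Å at the reactant end of the path, and the saddle point shows N6-C9 at 2.40 Å at the transition state. The forecast of 1.95 Å for N6-C9 came out 0.45 Å too short.

How far has each bond come? A word on the measure: bond orders are Wiberg bond orders in the IAO basis and charges are IAO charges, at B3LYP-D3(BJ)/def2-SVP. By that measure N6-C8 has made 70% of its change in bond order at the transition state, and N6-C9 has made 88% of its change in bond order. For the carbon-carbon bond, C8-C5 has made 41% of its change in bond order. Over the set, the three forming and breaking bonds have made 66% of their change in bond order on average. As for where the saddle point lies on the path, the blind forecast that the transition state would be late holds: the transition state is late.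

That leaves the height. One convention for it: what follows is electronic energy at ωB97M-V/def2-TZVP on geometries from B3LYP-D3(BJ)/def2-SVP in the gas phase wherever nothing else is named, with each barrier counted from the minimum at the reactant end of the path. The climb comes out as an 85.0 kcal/mol barrier in electronic energy above the minimum at the reactant end of the path at ωB97M-V/def2-TZVP//B3LYP-D3(BJ)/def2-SVP in the gas phase. Set against that number, the blind forecast of 58.0 kcal/mol for the barrier in electronic energy above the minimum at the reactant end of the path at ωB97M-V/def2-TZVP//B3LYP-D3(BJ)/def2-SVP in the gas phase came out 27.0 kcal/mol too low.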